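How does the step `CCOC(=O)[C:2]#[N+:7][S-:9].C[C:3](C)=[CH:5]OC(F)(F)F>>CCOC(=O)[C:2]1=[N:7][S:9][C:3](C)(C)[C@@H:5]1OC(F)(F)F` read bond by bond, and what do its two sides hold?

The step drawn here, read from left to right, is a 1,3-dipolar cycloaddition of a nitrile sulfide to an alkene.

An ethyl ester group sits on C2, the carbon end of the nitrile sulfide `CCOC(=O)[C:2]#[N+:7][S-:9]`. C2 is triply bonded to N7, which carries a formal positive charge, and the terminal S9 carries a formal negative charge. In the alkene `C[C:3](C)=[CH:5]OC(F)(F)F`, the double bond joins C3 and C5. Two methyl groups sit on C3, while C5 bears one hydrogen and a trifluoromethoxy group, attached through its oxygen. The reacting atoms of the nitrile sulfide are C2 and S9, and those of the alkene are C5 and C3.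

The product side holds a single molecule, `CCOC(=O)[C:2]1=[N:7][S:9][C:3](C)(C)[C@@H:5]1OC(F)(F)F`. C2-C5 forms, linking the carbon with the ester group to the carbon with the trifluoromethoxy group. S9-C3 forms, linking the sulfur to the carbon with the two methyl groups. The two new bonds close a five-membered ring that contains one nitrogen and one sulfur atom. No bond breaks outright. C5-C3 drops to a single bond. C2-N7 is drawn as a double bond in the product, and N7 and S9 carry no formal charge there. C5 is a stereocentre in the product, drawn with one configuration.

The two reaction energies told here are taken between the separate, relaxed molecules of the two sides, as the product side's energy less the reactant side's; the geometries, the harmonic frequencies and the energies all come from one level, B3LYP-D3(BJ)/def2-SVP in the gas phase; in this class two molecules become one. The electronic reaction energy of this step, -45.6 kcal/mol, becomes -42.1 kcal/mol with zero-point energy: the correction amounts to +3.5 kcal/mol. Zero-point energy is what vibrations hold even at absolute zero; two molecules end as one, so free motion has turned into further vibrations, and the product side holds more zero-point energy. Over 22,029 computed steps of every class in which two molecules become one (up to 28 non-hydrogen atoms), the median of the corrections is +4.5 kcal/mol and four in five fall between +3.4 kcal/mol and +5.6 kcal/mol; where no class is known, add 4.5 kcal/mol to the electronic reaction energy and keep a margin of 1.1 kcal/mol. That count is mostly of cycloadditions, though, and a whole class of any kind can lie outside its margin. The 792 steps counted for this class have their median correction at +3.8 kcal/mol, and four in five of the corrections lie between +3.3 kcal/mol and +4.6 kcal/mol; this step's own correction lies inside that range. The class's rule gives a further step's reaction energy with zero-point energy as its electronic reaction energy plus 3.8 kcal/mol, give or take 0.8 kcal/mol, that range's farthest reach from its median; a margin here is on the correction alone, not on the reaction energy's own accuracy. For this step the coarser estimate is -41.1 kcal/mol, the computed value -42.1 kcal/mol: 1.0 kcal/mol away, inside the coarser rule's margin of 1.1 kcal/mol. Worked with the class's median, -45.6 kcal/mol plus 3.8 kcal/mol comes to -41.8 kcal/mol, 0.3 kcal/mol from the computed -42.1 kcal/mol, inside the class's margin of 0.8 kcal/mol; of the two the class's rule lands nearer. With the geometries unchanged, a better level, ωB97M-V/def2-TZVP, gives this step an electronic reaction energy of -54.4 kcal/mol.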